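Two bonds have to be made in `C[C:4]#[N+:2][CH2-:6].CC[C:1]#[CH:8]>>CC[C:1]1=[CH:8][CH2:6][N:2]=[C:4]1C`: C4-C1 and C6-C8, and no bond is drawn as breaking. The step drawn here, read from left to right, is a 1,3-dipolar cycloaddition of a nitrile ylide to an alkyne. In `[CH2-:6][N+:2]#[C:4]C`, C4 carries the methyl group and C6 is the methylene end; N2 bears the formal positive charge and C6 the formal negative one. In `[CH:8]#[C:1]CC`, C1 carries the ethyl group and C8 is the terminal carbon with its hydrogen. C1-C8 and N2-C4 are each drawn triple on the left of the arrow and double on the right. C4-C1 joins the carbon with the methyl group to the carbon with the ethyl group, and C6-C8 joins the methylene carbon to the terminal carbon. The two new bonds close a ring, so `CC[C:1]1=[CH:8][CH2:6][N:2]=[C:4]1C` holds a five-membered ring of C1, C8, C6, N2 and C4, with both formal charges gone.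

All of that can be read from the drawing; the height of the pass between the two sides cannot. The saddle point and the minima on both sides were optimised at B3LYP-D3(BJ)/def2-SVP, and every other level in this discussion is a single point on those geometries. The level is B3LYP-D3(BJ)/def2-SVP in the gas phase, the energies are given in electronic energy and a barrier is counted from the separated molecules, unless something else is named. Two questions are open. How far does the barrier differ from the level of the geometries to each of the others? And how far does the reaction energy differ?

Two of the other levels share one basis set, B3LYP/6-31G(d) and M06-2X/6-31G(d), and they come up in that order. For the first of the pair, set against B3LYP-D3(BJ)/def2-SVP, B3LYP/6-31G(d)//B3LYP-D3(BJ)/def2-SVP raises the barrier, counted from the separated molecules, by 4.0 kcal/mol; both barriers are in electronic energy in the gas phase. For the second, set against B3LYP-D3(BJ)/def2-SVP, M06-2X/6-31G(d)//B3LYP-D3(BJ)/def2-SVP moves the barrier, counted from the separated molecules, by 0.4 kcal/mol: the two values count as about the same; both barriers are in electronic energy in the gas phase. Three levels remain. For the first of these, set against B3LYP-D3(BJ)/def2-SVP, PBE0-D3(BJ)/def2-TZVP//B3LYP-D3(BJ)/def2-SVP moves the barrier, counted from the separated molecules, by 0.0 kcal/mol: the two values count as about the same; both barriers are in electronic energy in the gas phase. Next in the row, set against B3LYP-D3(BJ)/def2-SVP, ωB97M-V/def2-TZVP//B3LYP-D3(BJ)/def2-SVP raises the barrier, counted from the separated molecules, by 2.4 kcal/mol; both barriers are in electronic energy in the gas phase. For the last of the three, set against B3LYP-D3(BJ)/def2-SVP, ωB97X-D/def2-TZVP//B3LYP-D3(BJ)/def2-SVP raises the barrier, counted from the separated molecules, by 3.5 kcal/mol; both barriers are in electronic energy in the gas phase.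

Now the barriers themselves, in the same order of levels, beginning with the level of the geometries. On the geometries optimised at B3LYP-D3(BJ)/def2-SVP, the saddle point's and those of the minima on both sides, the barrier in electronic energy above the separated molecules in the gas phase comes to 6.4 kcal/mol at B3LYP-D3(BJ)/def2-SVP, 10.4 kcal/mol at B3LYP/6-31G(d), 6.8 kcal/mol at M06-2X/6-31G(d), 6.4 kcal/mol at PBE0-D3(BJ)/def2-TZVP, 8.8 kcal/mol at ωB97M-V/def2-TZVP and 9.9 kcal/mol at ωB97X-D/def2-TZVP.

Now the reaction energies, in that order again. The reference value is a reaction energy that comes to -93.1 kcal/mol in electronic energy between the separate, relaxed molecules of the two sides at B3LYP-D3(BJ)/def2-SVP in the gas phase. The first of the pair gives a reaction energy that comes to -90.5 kcal/mol in electronic energy between the separate, relaxed molecules of the two sides at B3LYP/6-31G(d)//B3LYP-D3(BJ)/def2-SVP in the gas phase. The second of the pair gives a reaction energy that comes to -100.1 kcal/mol in electronic energy between the separate, relaxed molecules of the two sides at M06-2X/6-31G(d)//B3LYP-D3(BJ)/def2-SVP in the gas phase. Among the remaining three, the opening entry is a reaction energy that comes to -99.8 kcal/mol in electronic energy between the separate, relaxed molecules of the two sides at PBE0-D3(BJ)/def2-TZVP//B3LYP-D3(BJ)/def2-SVP in the gas phase. Next comes a reaction energy that comes to -96.4 kcal/mol in electronic energy between the separate, relaxed molecules of the two sides at ωB97M-V/def2-TZVP//B3LYP-D3(BJ)/def2-SVP in the gas phase. The row closes with a reaction energy that comes to -96.0 kcal/mol in electronic energy between the separate, relaxed molecules of the two sides at ωB97X-D/def2-TZVP//B3LYP-D3(BJ)/def2-SVP in the gas phase.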